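`C[C@@H:4](C/[N:1]=[CH:7]/N)[O:6]O`

What happens to the atoms in this step, and how far does its barrier depend on the kind of calculation behind it?

Begin with the groups drawn at the reacting atoms: C4 bears a methyl group, a hydrogen, a methylene group and the hydroperoxy group through O6, while C7 bears a hydrogen and an amino group and is double-bonded to N1, and the step reads `C[C@@H:4](C/[N:1]=[CH:7]/N)[O:6]O>>C[C@H:4]1C[N:1]1[C@H:7](N)[O:6]O`. The steps classed with this one are steps that start from one molecule, taken from a public data set and computed anew; they share one pattern of bonds with it: a carbon-nitrogen bond forms, a carbon-oxygen bond forms, a carbon-oxygen bond breaks and a carbon-nitrogen double bond becomes a single bond. Membership goes by the changing bonds and by which of them share an atom, not by what else the molecule bears; the largest member has 9 non-hydrogen atoms.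

The reactant is an open chain in which a methylene group links C4 to N1. Across the arrow, O6 changes partner: C4-O6 breaks and C7-O6 forms. C4 takes N1 in place of O6, as C4-N1 forms. C7-N1 drops to a single bond. At the saddle point the reacting atoms C4, N1, C7 and O6 form a ring of four atoms. New in the product is a three-membered ring of C4, the methylene carbon and N1, whose third bond goes to C7. C7 now bears a hydrogen, the amino group and the peroxide chain through O6, and it is a stereocentre as drawn.

Electronic energies in the gas phase, barriers from the minimum at the reactant end of the path; both levels on geometries from B3LYP-D3(BJ)/def2-SVP. This step's barrier is 74.6 kcal/mol at B3LYP/def2-SVP and 73.7 kcal/mol at B3LYP-D3(BJ)/def2-SVP: it moves by -0.9 kcal/mol. The 74 steps of its class computed alike show -0.4 kcal/mol in the median for that change, eight of ten between -1.6 kcal/mol and +0.2 kcal/mol: this step lies inside that span. The class's median move is small, -0.4 kcal/mol, so it is the allowance that counts; the barrier at B3LYP-D3(BJ)/def2-SVP of a next step computed alike is estimated by its barrier at B3LYP/def2-SVP with the class's median added, give or take 1.2 kcal/mol: in the class itself that held for eight of ten or more of the steps. With nothing added this step's barriers at B3LYP/def2-SVP and at B3LYP-D3(BJ)/def2-SVP lie 0.9 kcal/mol apart; adding the median gives 74.2 kcal/mol and leaves 0.5 kcal/mol: within the allowance. The 74 steps counted include this step.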